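`CC[C:8]#[C:9][CH2:2][O:4][S:7]CC(=O)OC`

An ethyl group on C8 and a methylene carrying a methyl ester on S7 flank the reacting atoms in `CC[C:8]#[C:9][CH2:2][O:4][S:7]CC(=O)OC>>CC[C:8](=[C:9]=[CH2:2])[S@@:7](CC(=O)OC)=[O:4]`. As drawn, from left to right, this step is a [2,3]-sigmatropic rearrangement of a propargylic sulfenate to an allenyl sulfoxide.

The reactant `CC[C:8]#[C:9][CH2:2][O:4][S:7]CC(=O)OC` is one open chain. Its ethyl group is attached at the alkyne carbon C8, and the other alkyne carbon, C9, bears the methylene carbon C2, which carries two hydrogens and no further carbon substituent. C2 is bonded to O4, O4 is bonded to S7, and S7, divalent as drawn, bears the side chain that ends in the ester group. The carbonyl and methoxy parts of that ester stand outside the set of reacting atoms, separated from S7 by one methylene carbon. The reacting atoms are C8, C9, C2, O4 and S7, five in a row along the chain, with C8 and S7 at its two ends. At the saddle point they form a ring of five atoms.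

One bond forms and one breaks: C8-S7 is the new bond, joining the two ends of that row, and C2-O4 breaks. Three further bonds change their order as drawn: C8-C9 drops from a triple to a double bond, C9-C2 rises to a double bond, and O4-S7 rises to a double bond.

The product `[CH2:2]=[C:9]=[C:8](CC)[S@:7](=[O:4])CC(=O)OC` is an isomer of the reactant with a terminal allene in place of the alkyne. C8 now bears the ethyl group and sulfur, C9 stands between two double bonds, and C2 is a methylene end. S7 bears the oxygen O4, the allene carbon C8 and the ester side chain, and one configuration is drawn at this sulfur.

Counted from the reactant at its lowest located minimum: electronic energies, gas phase, geometries from B3LYP-D3(BJ)/def2-SVP throughout. From B3LYP/def2-SVP to B3LYP-D3(BJ)/def2-SVP this step's barrier goes from 24.0 kcal/mol to 21.5 kcal/mol: by -2.5 kcal/mol. In its class, 65 steps computed alike, the same change comes to -2.3 kcal/mol in the median and to between -4.0 kcal/mol and -0.8 kcal/mol in eight of ten: this step lies inside that span. Add the class's median to a barrier at B3LYP/def2-SVP: in eight of ten or more of these steps the sum lay within 1.7 kcal/mol of the barrier at B3LYP-D3(BJ)/def2-SVP; on a next step of the class allow for as much. This step's own sum, 21.7 kcal/mol, misses its barrier at B3LYP-D3(BJ)/def2-SVP by 0.2 kcal/mol: within the allowance; with nothing added the two barriers lie 2.5 kcal/mol apart; this step is itself among the 65 steps counted.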